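`FC(F)(F)[C:3]1=[N:6][C@@H:2](c2ccccc2Cl)[CH2:9]1>>FC(F)(F)[C:3](/[N:6]=[CH:2]/c1ccccc1Cl)=[CH2:9]`

`CCC(=O)[C@H:2]1[CH2:9][C:3](C(F)(F)F)=[N:6]1>>CCC(=O)/[CH:2]=[N:6]/[C:3](C(F)(F)F)=[CH2:9]`

The two reactions shown share their class: either one, taken from left to right as drawn, is a four-electron ring opening of a 1-azetine.

Same in both members: the left-hand side is a four-membered ring of C2, C3, N6 and C9, with a trifluoromethyl group on C3. Right-hand side, also both: an open chain running C9, C3, N6, C2, with C9 as a terminal methylene carbon and the trifluoromethyl group on C3.

Bond changes across the arrow, told once for both. C9-C2 breaks, so the ring is gone. C9-C3 rises to a double bond. N6-C2 rises to a double bond. C3-N6 drops to a single bond.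

Now the one thing that is swapped: the group on C2. In the 2-chlorophenyl member, a benzene ring is bonded to C2 through one ring carbon, and the chlorine sits on the neighbouring ring carbon, so further off from the reacting atoms. In the propanoyl member, a carbonyl carbon is bonded to C2, and its oxygen and ethyl group sit further off.

Position, for my later self: this group stands directly on an atom whose bonds change, on both sides of the arrow. On the left, C2 is a ring atom carrying the group and one hydrogen. On the right, the group stands at the chain end, on the C2 end of the N6-C2 double bond.

The four reaction energies are electronic energies, computed for the gas phase; lower means further towards the negative; at 1.0 kcal/mol or less apart, two reaction energies are too close to call; one definition serves both members: right-hand side less left-hand side, taken between the reactant and the product, each at its lowest located minimum; the same structures, those optimised at B3LYP-D3(BJ)/def2-SVP, are used at both levels.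

Taken at B3LYP/def2-SVP, the reaction energy is -13.0 kcal/mol in the 2-chlorophenyl member's case and -9.9 kcal/mol in the propanoyl member's; the 2-chlorophenyl member's reaction energy is the lower of the two, by 3.1 kcal/mol.

At B3LYP-D3(BJ)/def2-SVP the reaction energy of the 2-chlorophenyl member is -12.5 kcal/mol and that of the propanoyl member -10.0 kcal/mol: a difference of 2.5 kcal/mol, and the 2-chlorophenyl member lies lower.

The difference, the propanoyl member's reaction energy less the 2-chlorophenyl member's, is what a formal exchange would cost or give: the propanoyl member's reaction forwards together with the 2-chlorophenyl member's backwards.

The step from B3LYP/def2-SVP to B3LYP-D3(BJ)/def2-SVP changes the reaction energy of the 2-chlorophenyl member by +0.5 kcal/mol and that of the propanoyl member by -0.1 kcal/mol; with its sign, the difference is +3.1 kcal/mol before and +2.5 kcal/mol after the change, 0.6 kcal/mol apart.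

Within the class (399 counted pairs from 336 reactions), this change of level shifts a reaction energy by 1.0 kcal/mol and the difference within a pair by 0.3 kcal/mol, median sizes; in eight pairs out of ten the difference changes by at most 0.7 kcal/mol; a lower member is named at B3LYP/def2-SVP in 312 pairs; at B3LYP-D3(BJ)/def2-SVP that member stays lower in 297, gives way in 1, and the call is too close in 14; that count includes this pair.

In the case of one more pair from this class, carry the difference at B3LYP/def2-SVP over unchanged; eight times out of ten the difference at B3LYP-D3(BJ)/def2-SVP lies within 0.7 kcal/mol of that; the ranking is kept in 297 of 312 ranked pairs; for a single reaction energy the median shift is 1.0 kcal/mol, two times the difference's 0.3 kcal/mol or more; whether either level is right in itself, these counts do not say.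

This pair's own difference changes by 0.6 kcal/mol between the two settings, within the rule's 0.7 kcal/mol; the 2-chlorophenyl member stays the lower member, at B3LYP/def2-SVP and at B3LYP-D3(BJ)/def2-SVP.

How often such an estimate holds was counted on some computed cases of the class; for further cases it may hold less often.

The reaction energies are better taken from ωB97M-V/def2-TZVP, which on the same geometries gives -5.3 kcal/mol for the 2-chlorophenyl member and -4.0 kcal/mol for the propanoyl member.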